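In `Cl/[CH:3]=[CH:1]/[CH:9]=[CH2:5]` a chlorine sits on C3, one end of the diene, and the other end, C5, is a methylene end. In `N#C[C:7]#[CH:4]` the cyano group sits on C7, while C4 carries a hydrogen. The step as drawn is `Cl/[CH:3]=[CH:1]/[CH:9]=[CH2:5].N#C[C:7]#[CH:4]>>N#C[C:7]1=[CH:4][CH2:5][CH:9]=[CH:1][C@H:3]1Cl`. As drawn, from left to right, this step is a Diels-Alder reaction with an alkyne as the dienophile. Two bonds form, C5-C4 and C3-C7. In the drawn product C9-C1 rises to a double bond, while C5-C9 and C1-C3 each drop to a single bond. The product is a six-membered ring with a chlorine on the tetrahedral C3 and the cyano group on the ring double bond C4-C7.

From these structures one would expect the cyano group to make the alkyne a good acceptor by lowering its empty orbitals. The forecaster judged that the chlorine would neither strongly raise nor strongly lower the donor ability of the diene. The forecaster reasoned that the bond from C3 to C7 should be the less favoured pairing of orbital coefficients, so the barrier should be a bit higher than for the alternative orientation. The alkyne would also be a somewhat poorer partner than an alkene, since the transition state would have to bend a linear unit. For the overall energy, the forecaster reasoned that two pi bonds would become two sigma bonds, which should be strongly exothermic. The cyano group and its conjugation with the remaining ring double bond should add some stabilization.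

The question now is how high the saddle point stands. The level is ωB97M-V/def2-TZVP//B3LYP-D3(BJ)/def2-SVP in the gas phase, the energies are given in electronic energy and a barrier is counted from the separated molecules, unless something else is named. The calculation gives the step a barrier of 20.4 kcal/mol in electronic energy above the separated molecules at ωB97M-V/def2-TZVP//B3LYP-D3(BJ)/def2-SVP in the gas phase. The blind forecast of 22.0 kcal/mol for the barrier in electronic energy above the separated molecules at ωB97M-V/def2-TZVP//B3LYP-D3(BJ)/def2-SVP in the gas phase lies 1.6 kcal/mol over the calculated value and counts as a hit.

A second zero is the complex that the two partners form. From that minimum the same saddle point has a barrier of 19.3 kcal/mol in electronic energy above the complex of the two partners at ωB97M-V/def2-TZVP//B3LYP-D3(BJ)/def2-SVP in the gas phase. The barrier in electronic energy at B3LYP-D3(BJ)/def2-SVP in the gas phase counted from the complex of the two partners and that counted from the separated molecules lie 0.3 kcal/mol apart, which counts as about the same. The depth of the complex is no sharp number here: in a double-zeta basis close partners borrow each other's basis functions, and that lowers both the complex and the transition state by a few kcal/mol against the separated molecules.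

The next question is what the method alone does on fixed geometries. On the geometries optimised at B3LYP-D3(BJ)/def2-SVP, the saddle point's and those of the minima on both sides, the barrier in electronic energy above the separated molecules in the gas phase comes to 12.7 kcal/mol at B3LYP-D3(BJ)/def2-SVP, 19.3 kcal/mol at M06-2X/def2-TZVP, 13.2 kcal/mol at PBE0-D3(BJ)/def2-TZVP and 20.4 kcal/mol at ωB97M-V/def2-TZVP. Two shifts can be read from there. From B3LYP-D3(BJ)/def2-SVP to M06-2X/def2-TZVP//B3LYP-D3(BJ)/def2-SVP the barrier, counted from the separated molecules, rises by 6.6 kcal/mol; both barriers are in electronic energy in the gas phase. From B3LYP-D3(BJ)/def2-SVP to PBE0-D3(BJ)/def2-TZVP//B3LYP-D3(BJ)/def2-SVP the barrier, counted from the separated molecules, moves by 0.5 kcal/mol: the two values count as about the same; both barriers are in electronic energy in the gas phase.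

What remains is where the step leads. The calculation finds a reaction energy of -66.7 kcal/mol in electronic energy between the separate, relaxed molecules of the two sides at ωB97M-V/def2-TZVP//B3LYP-D3(BJ)/def2-SVP in the gas phase. On this quantity, the blind forecast of -56.0 kcal/mol for the reaction energy in electronic energy between the separate, relaxed molecules of the two sides at ωB97M-V/def2-TZVP//B3LYP-D3(BJ)/def2-SVP in the gas phase lies 10.7 kcal/mol over the calculated value. Next stands a reaction energy of -67.8 kcal/mol in electronic energy between the minima at the two ends of the path at ωB97M-V/def2-TZVP//B3LYP-D3(BJ)/def2-SVP in the gas phase. Beside it comes a reaction energy of -66.7 kcal/mol in electronic energy between the minima at the two ends of the path at B3LYP-D3(BJ)/def2-SVP in the gas phase.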